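Which groups sit on the reacting atoms? In the ketene `C[C:9](=[O:3])[CH:10]=[C:8]=[O:6]`, C9 is a carbonyl carbon: it carries a methyl group, is double-bonded to O3 and is singly bonded to C10. C10 bears one hydrogen and is double-bonded to C8. C8 bears no hydrogen and is double-bonded to O6. In the alkyne `CC(C)[C:4]#[CH:2]`, C4 carries an isopropyl group and C2 carries one hydrogen, with a triple bond between the two carbons.

What does the step do as drawn? The reaction is `C[C:9](=[O:3])[CH:10]=[C:8]=[O:6].CC(C)[C:4]#[CH:2]>>CC(C)[c:4]1[o:3][c:9](C)[cH:10][c:8](=[O:6])[cH:2]1`. As drawn, from left to right, this step is a [4+2] cycloaddition of an alpha-oxoketene with an alkyne to a 4H-pyran-4-one.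

Which atoms become joined? Two bonds form and none breaks. O3-C4 is a new bond, from the carbonyl oxygen of the ketene to the alkyne carbon with the isopropyl group. C8-C2 is the other new bond, from the ketene carbon that holds O6 to the alkyne carbon with the hydrogen.

What becomes of the bonds already present? O3-C9 drops to a single bond, and C10-C8 drops to a single bond. C9-C10 rises to a double bond. C4-C2, a triple bond in the alkyne, is a double bond in the product.

What is new in the product? `C[c:9]1[cH:10][c:8](=[O:6])[cH:2][c:4](C(C)C)[o:3]1` has a six-membered ring with O3 as its one oxygen member, bonded to C9 and C4. O6 now stands on the ring as a carbonyl oxygen at C8, between C10 and C2.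

Gas phase, electronic energies, barriers from the separated molecules; the geometries come from B3LYP-D3(BJ)/def2-SVP.

This step's barrier is 11.2 kcal/mol at B3LYP-D3(BJ)/def2-SVP and 19.2 kcal/mol at ωB97M-V/def2-TZVP: it moves by +8.0 kcal/mol. Among the 127 steps of its class computed alike the median move is +7.4 kcal/mol; between +6.1 kcal/mol and +8.2 kcal/mol lie eight of ten: this step lies inside that span. For a next step of this class computed alike: add the class's median to the barrier at B3LYP-D3(BJ)/def2-SVP and allow for 1.3 kcal/mol: in eight of ten or more of these steps the sum lay that near the barrier at ωB97M-V/def2-TZVP. This step's own sum, 18.6 kcal/mol, misses its barrier at ωB97M-V/def2-TZVP by 0.6 kcal/mol: within the allowance; without the median added the miss is 8.0 kcal/mol; this step is itself among the 127 steps counted.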